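How high is the barrier for `C(CCCCC)C/[CH:9]=[CH:8]/C(=O)C.[CH:1]1C[CH:4]=[CH:5][CH:3]=1.FC(F)(c1cc(NC(=S)Nc2cc(C(F)(F)F)cc(C(F)(F)F)c2)cc(c1)C(F)(F)F)F>>C(C)CCCCC[C@H:9]1[C@H:1]2C[C@H:4]([CH:5]=[CH:3]2)[C@@H:8]1C(=O)C.c1(C(F)(F)F)cc(NC(=S)Nc2cc(C(F)(F)F)cc(c2)C(F)(F)F)cc(C(F)(F)F)c1`, and how long are the two new carbon-carbon bonds at the transition state?

The forecaster pictured the carbonyl oxygen of the substrate held by the two acidic nitrogen-hydrogen groups of the electron-poor diaryl thiourea. The forecaster was shown the drawings, the changing bonds, the method and what was asked, but no number.

Let us read the drawing itself before going on with that reasoning. C9 carries the heptyl chain and C8 carries the acetyl group. C1 and C4 are the ends of the diene, linked through a methylene carbon. The new bonds are C9-C1 and C8-C4. C9-C8 falls to a single bond, C1-C3 turns into a single bond, C5-C4 becomes single, and C3-C5 becomes a double bond.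

Now back to the forecast. The forecaster reasoned that the acetyl group would polarise the alkene and give C9 the largest acceptor orbital coefficient. It expected the hold on the oxygen to strengthen that polarisation and to lower the acceptor orbital. The forecaster therefore expected C9-C1 to be the shorter of the two forming bonds at the saddle point. It argued that the heptyl chain on C9 would donate electron density into the acceptor and make the gap between the two bonds somewhat smaller.

For the barrier, the forecaster judged cyclopentadiene a reactive diene. It reasoned that the alkyl group on C9 should raise the barrier and that the thiourea should lower it by a similar or slightly larger amount.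

Now for the calculation. The reaction is a Diels-Alder reaction of an unsaturated carbonyl compound with a thiourea beside it. Coordinates and energies are those of OrbMol v2, which is a neural network potential. The potential was fitted to ωB97M-V/def2-TZVPD. Geometries and energies both carry a correction from a small network trained on similar steps at the potential's target DFT level. The measure is gas-phase electronic energy, from the minimum on the reactant side; at the reactant end the molecules lie together as a single complex.

For this step the calculation shows an activation barrier of 15.3 kcal/mol. The blind guess of 14.0 kcal/mol for the barrier lay 1.3 kcal/mol too low. The energy balance of the step comes to an energy of reaction of -24.0 kcal/mol from start to end of the path, with the products still together as one complex. One conformer and arrangement of the partners was followed, and a lower one is not ruled out.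

Next, the bonds. Wiberg bond orders are those of GFN2-xTB. Within the alkene and the diene, the saddle point shows a C9-C8 bond order of 1.42 at the transition state and a C1-C3 bond order of 1.43. Beside these stand a C3-C5 bond order of 1.37 and a C5-C4 bond order of 1.54. The new bonds carry a C9-C1 bond order of 0.40 and a C8-C4 bond order of 0.18.

For lengths, the product gives a reference, with C9-C1 of length 1.56 Å at the path's end and C8-C4 at 1.58 Å at the path's end. The saddle point has a C9-C1 separation of 2.06 Å. The forecast of 2.10 Å for C9-C1 turned out 0.04 Å too long. The other new bond comes out with a C8-C4 separation of 2.46 Å at the saddle. The guess of 2.50 Å for C8-C4 turned out 0.04 Å too long. The drawing leaves out a hydrogen bond from a hydrogen on nitrogen of the diaryl thiourea to a carbonyl oxygen, present at all three points. A hydrogen bond that is not drawn joins another hydrogen on nitrogen of the diaryl thiourea to a carbonyl oxygen at all three points. The carbonyl group on the alkene lies under the diene (endo), and the other approach is not told here.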